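Bonds to make and break, by atom label, off the drawing: `C[C:7]#[N+:1][O-:9].C[C:4]1=[CH:8]C1>>C[C:7]1=[N:1][O:9][C@@:4]2(C)C[C@@H:8]12`. The step drawn here, read from left to right, is a 1,3-dipolar cycloaddition of a nitrile oxide to an alkene. C7-C8 forms, O9-C4 forms, and no bond of the drawing breaks. The nitrile oxide `C[C:7]#[N+:1][O-:9]` has a methyl group on C7, a triple bond from C7 to N1, the positive formal charge on N1 and the negative one on O9. The alkene `C[C:4]1=[CH:8]C1` is a methylcyclopropene: a ring of three carbons with a double bond C4-C8, a methyl group on C4, one hydrogen on C8 and a methylene as the third ring member. C7-N1 ends as a double bond, C8-C4 drops to a single bond, and the product `C[C:7]1=[N:1][O:9][C@@:4]2(C)C[C@@H:8]12` has no formal charges. Its five-membered ring C7, N1, O9, C4, C8 shares C4-C8 with the three-membered ring. C4 now carries O9, a methyl group, the methylene and C8; C8 carries C7, C4, the methylene and one hydrogen. No structure was relaxed in a solvent model: each such model acts on the gas-phase geometries as they are; every barrier is taken from the separated molecules; every barrier here is an electronic energy at B3LYP-D3(BJ)/def2-SVP. From the gas phase to a conductor-like polarizable continuum model of acetonitrile this step's barrier goes from 6.8 kcal/mol to 8.3 kcal/mol; the shift with the change of medium is +1.5 kcal/mol. Across the 1,540 steps counted in this class, eight of ten shifts lie from +0.8 kcal/mol to +3.0 kcal/mol, around a median of +1.6 kcal/mol; this step is one of the counted; it lies within that span. For a further step that belongs to this class, the estimate of the barrier in the conductor-like model of acetonitrile is the value in the gas phase plus 1.6 kcal/mol; the margin that goes with the estimate is 1.4 kcal/mol, the farthest that the span runs from its median; the margin is on the shift alone, not on how true the continuum model is; more than half of the median shift is margin here (1.4 kcal/mol of 1.6 kcal/mol): the direction carries to a further step, the size much less so. For the step at hand, 6.8 kcal/mol plus 1.6 kcal/mol gives 8.4 kcal/mol; the barrier computed in the conductor-like model of acetonitrile is 8.3 kcal/mol; the two lie 0.1 kcal/mol apart, inside the margin; with nothing added the gap would be 1.5 kcal/mol.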